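Start with the drawing: `CC(=O)N(C)[C:1](=[CH2:9])[N-:4][N+:7]#[C:6]C>>CC(=O)N(C)[C:1]1=[N:4][N:7]=[C:6](C)[CH2:9]1`. C1 carries three things: the methylene end C9 by a double bond, N4, and an amide nitrogen that bears a methyl group and an acetyl group. C6, at the other end of the chain, carries a methyl group and is joined to N7 by a triple bond. N4 bears the formal negative charge and N7 the formal positive one.

The step drawn here, read from left to right, is a 1,5-electrocyclisation of an N-vinyl nitrile imine.

One bond forms, C6-C9, and a ring of five atoms closes: C1, N4, N7, C6 and C9. In the product C1-C9 is a single bond, N4-C1 and C6-N7 are double bonds, and the formal charges are gone.

What has to be known? Is this one event, or does an intermediate lie on the way? The path has a single stage. How close, then, are C6 and C9 at the top of the path? The optimised saddle point has a single imaginary frequency of 385i cm-1 and a C6-C9 distance of 2.48 Å at the transition state. The ring bond ends with a C6-C9 distance of 1.50 Å at the product end of the path.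

What do the bond orders add to a distance? Charges are IAO charges and bond orders are Wiberg bond orders in the IAO basis, at B3LYP-D3(BJ)/def2-SVP. The calculation shows a bond order of 0.29 for C6-C9 at the transition state, and C6-C9 has covered 23% of the way to its product bond order. Around the chain stand a bond order of 1.25 for N4-C1, a bond order of 2.07 for C6-N7 and a bond order of 1.52 for C1-C9. Where does this place the saddle point between the two ends? This is an early transition state.

The drawing puts its formal charges on N4 and N7, so what do the two atoms of the new bond carry? The calculation has C6 with a charge of 0.01 e at the reactant end of the path and C6 with a charge of 0.06 e at the transition state. At the methylene end stands C9 with a charge of -0.39 e at the reactant end of the path and C9 with a charge of -0.38 e at the transition state.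

How high is the climb, and where does the step end? Unless something else is named, an energy here is an electronic energy with zero-point energy at ωB97M-V/def2-TZVP on geometries from B3LYP-D3(BJ)/def2-SVP in the gas phase, and a barrier is counted from the reactant at its lowest located minimum. The climb comes out as a barrier of 14.2 kcal/mol in electronic energy with zero-point energy above the reactant at its lowest located minimum at ωB97M-V/def2-TZVP//B3LYP-D3(BJ)/def2-SVP in the gas phase. The step closes with a reaction energy in electronic energy with zero-point energy between the separate, relaxed molecules of the two sides at ωB97M-V/def2-TZVP//B3LYP-D3(BJ)/def2-SVP in the gas phase that comes to -52.7 kcal/mol.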